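Two bonds have to be made in `[F:4][C:6][F:5].CC(C)(C1CCC1)[C:8]#[CH:7]>>CC(C)(C1CCC1)[C:8]1=[CH:7][C@@:6]1([F:4])[F:5]`, C6-C7 and C6-C8, and none is drawn as broken. The step drawn here, read from left to right, is an addition of a singlet carbene to an alkyne (a cyclopropene forms). The carbene, `[F:4][C:6][F:5]`, is a single carbon, C6, that bears two fluorine atoms, F4 and F5, and no further substituent; it is neutral as drawn, with two bonds at C6 and no hydrogen. The alkyne, `[CH:7]#[C:8]C(C)(C)C1CCC1`, has its triple bond at the end of the chain, between C7 and C8. C7 is the terminal carbon and bears one hydrogen. C8 is the internal alkyne carbon and bears a quaternary carbon with no hydrogen on it. That quaternary carbon carries two methyl groups and a cyclobutyl group, whose four-membered ring is attached through one ring carbon. The reacting atoms are C6 on the carbene side and C7 and C8 on the alkyne side. C7-C8, a triple bond in the alkyne, drops to a double bond. New in the product, `CC(C)([C:8]1=[CH:7][C:6]1([F:4])[F:5])C1CCC1`, is a three-membered ring of C6, C7 and C8, with the double bond inside it; C6 now bears both fluorine atoms as a ring carbon with four single bonds, C7 bears its hydrogen and C8 its quaternary substituent. Both barriers count from the separated molecules, at B3LYP-D3(BJ)/def2-SVP, with geometries and harmonic frequencies of that level, as ideal gases at 298.15 K and 1 atm each; in this class two molecules meet at the saddle point. To the electronic barrier are added the changes in zero-point energy and thermal enthalpy and the entropy term, which is minus the temperature times the change in entropy. In free energy the barrier of this step reads 17.1 kcal/mol, in electronic energy 5.5 kcal/mol: they differ by the correction, +11.6 kcal/mol. The entropy term alone comes to +11.4 kcal/mol: at the saddle point two molecules move as one unit, and free motion has turned into vibration. In the 94 steps counted for this class the median correction is +11.8 kcal/mol, four in five from +10.5 kcal/mol to +12.6 kcal/mol; this step's correction lies inside that range. With only the electronic barrier of a further step in hand: add 11.8 kcal/mol, keep 1.3 kcal/mol as margin; at least four of five counted steps lay inside. For this step the sum is 17.3 kcal/mol, the computed barrier 17.1 kcal/mol: a gap of 0.2 kcal/mol, inside the margin.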